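Start with what sits on the reacting atoms in `CC[N:7]=[N+:6]=[N-:1].CC/[CH:4]=[CH:2]/C>>CC[N:7]1[N:6]=[N:1][C@@H:4](CC)[C@@H:2]1C`. You see an ethyl group on N7, the azide nitrogen at one end, while N1 at the other end carries no group at all. On the alkene, C2 carries a methyl group and C4 an ethyl group.

The step drawn here, read from left to right, is a 1,3-dipolar cycloaddition of an azide to an alkene.

Which bonds must form? N7-C2 forms and N1-C4 forms, so a ring of five atoms closes through N7, N6, N1, C4 and C2. C2-C4 drops to a single bond, and N7-N6 drops to a single bond.

What should such a pair cost you? The forecaster reasoned that neither partner had a conjugating or electron-withdrawing group to narrow the frontier orbital gap. It reasoned that the azide had to bend and the alkene had to give up its pi bond. It expected the alkyl groups on both alkene carbons to push the barrier above that of a terminal alkene. And the energy released? The forecaster reasoned that new sigma bonds would replace a carbon-carbon pi bond and a nitrogen-nitrogen pi bond. It expected the ring to hold part of that gain back.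

Now you need a convention. The setting, unless another is named: electronic energy, ωB97M-V/def2-TZVP//B3LYP-D3(BJ)/def2-SVP, the gas phase, with a barrier measured from the separated molecules. The calculation gives a barrier of 20.9 kcal/mol at ωB97M-V/def2-TZVP//B3LYP-D3(BJ)/def2-SVP in the gas phase, in electronic energy, above the separated molecules. As for the climb, the blind forecast of 22.0 kcal/mol for the barrier in electronic energy above the separated molecules at ωB97M-V/def2-TZVP//B3LYP-D3(BJ)/def2-SVP in the gas phase proved 1.1 kcal/mol too high, which counts as a hit.

What is this number missing? Zero-point energy is the vibrational energy that a molecule keeps even at absolute zero. Include it and you reach a barrier of 22.0 kcal/mol at ωB97M-V/def2-TZVP//B3LYP-D3(BJ)/def2-SVP in the gas phase, in electronic energy with zero-point energy, above the separated molecules. For enthalpy you get a barrier of 21.4 kcal/mol at ωB97M-V/def2-TZVP//B3LYP-D3(BJ)/def2-SVP in the gas phase, in enthalpy, above the separated molecules. Free energy is the next stop, with a barrier of 34.7 kcal/mol at ωB97M-V/def2-TZVP//B3LYP-D3(BJ)/def2-SVP in the gas phase, in free energy (harmonic, 1 atm), above the separated molecules. Treat the low modes after Grimme and you find a barrier of 35.3 kcal/mol at ωB97M-V/def2-TZVP//B3LYP-D3(BJ)/def2-SVP in the gas phase, in free energy (low modes after Grimme, 1 atm), above the separated molecules.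

Now change the standard state. The harmonic treatment then gives a barrier of 32.8 kcal/mol at ωB97M-V/def2-TZVP//B3LYP-D3(BJ)/def2-SVP in the gas phase, in free energy (harmonic, 1 M), above the separated molecules. The treatment of low modes gives a barrier of 33.4 kcal/mol at ωB97M-V/def2-TZVP//B3LYP-D3(BJ)/def2-SVP in the gas phase, in free energy (low modes after Grimme, 1 M), above the separated molecules.

From where do you count? Move the start of the count and you find a barrier of 24.4 kcal/mol at ωB97M-V/def2-TZVP//B3LYP-D3(BJ)/def2-SVP in the gas phase, in electronic energy, above the complex of the two partners. The same start gives a barrier of 28.8 kcal/mol at ωB97M-V/def2-TZVP//B3LYP-D3(BJ)/def2-SVP in the gas phase, in free energy (harmonic, 1 atm), above the complex of the two partners. With the low modes treated after Grimme, you have a barrier of 27.0 kcal/mol at ωB97M-V/def2-TZVP//B3LYP-D3(BJ)/def2-SVP in the gas phase, in free energy (low modes after Grimme, 1 atm), above the complex of the two partners.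

Where does the step lead? The path closes with a reaction energy of -27.4 kcal/mol at ωB97M-V/def2-TZVP//B3LYP-D3(BJ)/def2-SVP in the gas phase, in electronic energy, between the minima at the two ends of the path. The two sides show a reaction energy of -32.9 kcal/mol at ωB97M-V/def2-TZVP//B3LYP-D3(BJ)/def2-SVP in the gas phase, in electronic energy, between the separate, relaxed molecules of the two sides. The blind forecast of -21.0 kcal/mol for the reaction energy in electronic energy between the separate, relaxed molecules of the two sides at ωB97M-V/def2-TZVP//B3LYP-D3(BJ)/def2-SVP in the gas phase proved 11.9 kcal/mol too high.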